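`C[Si](C)(C)[N:4]=[N+:6]=[N-:1].C[C:9](C#N)=[CH2:8]`

The bonds to be made are N4-C9 and N1-C8, and the double bonds given up are N4-N6 and C9-C8, in `C[Si](C)(C)[N:4]=[N+:6]=[N-:1].C[C:9](C#N)=[CH2:8]>>C[Si](C)(C)[N:4]1[N:6]=[N:1][CH2:8][C@@:9]1(C)C#N`.

The step drawn here, read from left to right, is a 1,3-dipolar cycloaddition of an azide to an alkene.

What are the two molecules? The azide `C[Si](C)(C)[N:4]=[N+:6]=[N-:1]` is a chain of three nitrogens, N4, N6 and N1. N4 carries a trimethylsilyl group and is double-bonded to N6. N6 has the formal positive charge, and N1, at the open end of the chain, has the formal negative charge. The alkene `[CH2:8]=[C:9](C)C#N` has its double bond between C9 and C8. C8 is a methylene end with two hydrogens, and C9 carries a methyl group and a cyano group.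

Which atom meets which? The terminal nitrogen N1 bonds to the methylene end C8. The silylated nitrogen N4 bonds to C9, the carbon with the methyl and cyano groups. The silicon-bearing nitrogen and the carbon bearing both substituents thus become neighbours.

What becomes of the old double bonds? N4-N6 drops to a single bond, and C9-C8 drops to a single bond. The bonds to the trimethylsilyl, methyl and cyano groups stay as drawn.

What is new in the product `C[C@@:9]1(C#N)[CH2:8][N:1]=[N:6][N:4]1[Si](C)(C)C`? It has a five-membered ring of three nitrogens and two carbons, with a double bond between N6 and N1, and it carries no formal charges. N4 keeps the trimethylsilyl group, and C9 is now a stereocentre, drawn as one configuration, with the methyl and cyano groups on it.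

The geometries come from B3LYP-D3(BJ)/def2-SVP; the barriers, electronic energies in the gas phase, count from the separated molecules. From B3LYP-D3(BJ)/def2-SVP to ωB97M-V/def2-TZVP this step's barrier goes from 14.4 kcal/mol to 20.8 kcal/mol: by +6.4 kcal/mol. Of its class 443 steps are computed alike: for them that move has a median of +6.3 kcal/mol, and eight of ten lie between +5.4 kcal/mol and +7.2 kcal/mol: this step lies inside that span. Add the class's median to a barrier at B3LYP-D3(BJ)/def2-SVP: in eight of ten or more of these steps the sum lay within 0.9 kcal/mol of the barrier at ωB97M-V/def2-TZVP; on a next step of the class allow for as much. For this step the sum is 20.7 kcal/mol and the barrier at ωB97M-V/def2-TZVP 20.8 kcal/mol: 0.1 kcal/mol apart, within the allowance.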